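`C[N+:3](=[CH2:4])[CH2-:2].C[C:6]#[C:7]Br`

Student: How high is the barrier of this ring-forming step, and how far does that figure differ from one calculation setting to another?

Tutor: Start with the ring of five reacting atoms at the transition state, C2, N3, C4, C6 and C7, and read them off the reaction `C[N+:3](=[CH2:4])[CH2-:2].C[C:6]#[C:7]Br>>C[N:3]1[CH2:4][C:6](C)=[C:7](Br)[CH2:2]1`. Two molecules stand on the left. In `[CH2:4]=[N+:3]([CH2-:2])C` the nitrogen N3 carries a methyl group and a formal positive charge. It is double-bonded to the methylene carbon C4 and single-bonded to the methylene carbon C2, which carries the formal negative charge. This partner therefore brings two carbon ends, C2 and C4, linked through N3. In the alkyne `C[C:6]#[C:7]Br` the triple bond C6-C7 has a methyl group on C6 and a bromine on C7. These two neighbouring carbons can bridge the two carbon ends of the other partner.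

Now pair the atoms by their labels: C4 meets C6, and C2 meets C7. Three reacting atoms come from one partner and two from the other, which accounts for the five named at the start. C4-C6 forms and C2-C7 forms, so two new carbon-carbon bonds appear. C4-N3 drops to a single bond, and C6-C7 drops to a double bond.

On the right stands `C[C:6]1=[C:7](Br)[CH2:2][N:3](C)[CH2:4]1`, a neutral five-membered ring. Its nitrogen N3 keeps the methyl group and has single bonds to C2 and C4. The double bond C6-C7 keeps the methyl group on C6 and the bromine on C7, and the formal charges are gone. The drawing tells us which bonds change. The height of the barrier takes a calculation.

No structure was relaxed in a solvent: each number there rests on single points at the gas-phase geometries and is set against the gas phase; energies are electronic, at B3LYP-D3(BJ)/def2-SVP, the barrier counted from the complex of the two partners; 0.5 kcal/mol or less counts as about the same. For this step the calculation finds a barrier of 3.5 kcal/mol in the gas phase. In the conductor-like model acetonitrile lowers the barrier by 0.1 kcal/mol and toluene leaves it unchanged to the tenth of a kcal/mol: both count as about the same as in the gas phase. In SMD acetonitrile lowers the barrier by 0.7 kcal/mol and toluene lowers it by 0.7 kcal/mol. Throughout the step the bromine stays on C7 and the methyl group stays on C6. Between the conductor-like model and SMD the barrier differs most for toluene: by 0.7 kcal/mol, SMD's being the lower. By charge is meant the IAO charge. The labelled atoms are the methylene carbons C2 and C4, the nitrogen N3 bonded to both, and the alkyne carbons C6 and C7; at these atoms C4-C6 and C2-C7 form, C4-N3 drops to a single bond and C6-C7 drops to a double bond. Signs aside, the labelled atoms bear about as much charge at the transition state as at the reactant end of the path. Of every 100 steps computed alike whose labelled atoms bear about as much charge, signs aside, at the transition state, acetonitrile in the conductor-like model lowers the barrier in 48, leaves it about the same in 35 and raises it in 17: this step is one of the 35 with about the same barrier; in SMD acetonitrile lowers this step's barrier.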